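A nitro group and an isopropyl group share one ring carbon in the reactant of `C[CH:7](C)[C:9]1([N+:4](=[O:3])[O-:6])CCCC1>>C[C:7](C)=[C:9]1CCCC1.[N:4](=[O:3])[OH:6]`. The step drawn here, read from left to right, is a five-centre loss of nitrous acid from a nitroalkane. The reactant is a substituted cyclopentane: C9, a member of the five-membered carbocycle, bears N4 of the nitro group and C7 of the isopropyl group, and it carries no hydrogen. C7 bears two methyl groups and one hydrogen, H7, and it is bonded directly to C9. N4 carries a formal positive charge, with O3 drawn doubly bonded to it and O6 drawn singly bonded and carrying a formal negative charge. Three drawn bonds are involved at these atoms: H7-C7 breaks, C9-N4 breaks, and H7-O6 forms. Two molecules result. In the alkene `C[C:7](C)=[C:9]1CCCC1`, C7-C9 rises to a double bond, and neither C7 nor C9 now bears a hydrogen or a nitrogen. In the nitrous acid `[O:3]=[N:4][OH:6]`, O6 now bears the former H7, and N4 has no bond to carbon and no formal charge. Geometries from B3LYP-D3(BJ)/def2-SVP; on them electronic energies in the gas phase, barriers from the reactant at its lowest located minimum. 46.8 kcal/mol at M06-2X/def2-TZVP, 44.8 kcal/mol at ωB97M-V/def2-TZVP: this step's barrier moves by -2.0 kcal/mol between the two. Among the 94 steps of its class computed alike the median move is -1.5 kcal/mol; between -1.8 kcal/mol and -1.0 kcal/mol lie eight of ten: this step lies under the lower end of that span. The ωB97M-V/def2-TZVP barrier of a next step computed alike is estimated from its M06-2X/def2-TZVP barrier by adding the class's median, and 0.5 kcal/mol is the allowance: eight of ten or more of the steps counted came within the allowance. With no median added, this step's two barriers, 46.8 kcal/mol and 44.8 kcal/mol, are 2.0 kcal/mol apart; the class's median added gives a sum of 45.3 kcal/mol, 0.5 kcal/mol away: within the allowance; the allowance is the greater distance from the median to an end of the span, so a step past the end nearer the median may still lie within it. This step is not among the 94 steps counted.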